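The question is which bonds change, and between which atoms, in the step `CC(=O)c1ccc([C:7]2=[CH:9][CH2:6]N(C)[CH2:4]2)cc1>>CC(=O)c1ccc(-[c:7]2[cH:9][cH:6]n(C)[cH:4]2)cc1.[H][H]`, and what barrier this step has in two calculations on one set of geometries.

The step drawn here, read from left to right, is a loss of dihydrogen from a five-membered ring (a 1,4-elimination across the ring).

C7 bears the aryl substituent, a benzene ring with an acetyl group para to C7. C7 also carries the ring's double bond, to C9, and a single bond to C4. C9 bears one hydrogen and a single bond to C6. C4 and C6 are the two carbons bonded to the ring nitrogen, and that nitrogen bears a methyl group. The reactant `CC(=O)c1ccc([C:7]2=[CH:9][CH2:6]N(C)[CH2:4]2)cc1` is therefore a five-membered ring of four carbons and one nitrogen. Each of C4 and C6 is a methylene carbon with two hydrogens: H4 is one of the pair on C4, and H6 is one of the pair on C6. The substituted alkene carbon C7 is thus the neighbour of C4, and the alkene carbon C9 is the neighbour of C6.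

Two bonds to hydrogen break, C4-H4 and H6-C6, and H6-H4 forms, giving dihydrogen `[H][H]`. Within the ring, C6-C9 rises to a double bond, C7-C4 rises to a double bond, and C9-C7 drops to a single bond. The acetyl group, the benzene ring and the methyl group are drawn alike on both sides. The product `CC(=O)c1ccc(-[c:7]2[cH:9][cH:6]n(C)[cH:4]2)cc1` is a pyrrole: C4, C6 and C9 each now bear one hydrogen, and C7 bears the aryl substituent.

Electronic energies in the gas phase, barriers from the reactant at its lowest located minimum; both levels on geometries from B3LYP-D3(BJ)/def2-SVP.

The barrier of this step: 45.6 kcal/mol at B3LYP-D3(BJ)/def2-SVP; 47.8 kcal/mol at ωB97M-V/def2-TZVP; the move, +2.2 kcal/mol.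

That move has a median of +2.8 kcal/mol in its class (149 steps computed alike) and runs from +2.2 kcal/mol to +3.6 kcal/mol in eight of ten: this step lies at the lower edge of that span.

The barrier at B3LYP-D3(BJ)/def2-SVP with the class's median added came within 0.8 kcal/mol of the barrier at ωB97M-V/def2-TZVP in eight of ten or more of these steps: allow for as much on a next step of the class.

Held against this step: the sum, 48.4 kcal/mol, lies 0.6 kcal/mol from the barrier at ωB97M-V/def2-TZVP, 47.8 kcal/mol: inside the allowance.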